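Start with the drawing, and read it with me: `CC(=O)/[CH:2]=[N+:4](/C)[O-:5].FC(F)(F)[CH:1]=[CH2:7]>>CC(=O)[C@@H:2]1[N:4](C)[O:5][C@@H:1](C(F)(F)F)[CH2:7]1`. What sits on or next to the reacting atoms? In the left-hand molecule, C2 carries one hydrogen and an acetyl group, and it is double-bonded to N4. N4 carries a methyl group and the formal positive charge, and O5, bonded to N4, carries the formal negative charge. In the right-hand molecule, C1 carries a trifluoromethyl group and one hydrogen, and C7 is a methylene end, double-bonded to C1. The step drawn here, read from left to right, is a 1,3-dipolar cycloaddition of a nitrone to an alkene. Which bonds change? Two bonds form: C2-C7 joins the acetyl-bearing carbon of the nitrone to the methylene end, and O5-C1 joins the nitrone oxygen to the alkene carbon that bears the trifluoromethyl group. C2-N4 drops to a single bond, and C7-C1 drops to a single bond. What does the saddle point look like? There the reacting atoms form a ring of five atoms; the arrangement is endo, and the carbonyl group on C2 is s-trans. And the product? It has a new five-membered ring, in which C2 bears the acetyl group, C1 the trifluoromethyl group, and N4, now neutral, its methyl group.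

One level throughout, B3LYP-D3(BJ)/def2-SVP, geometries and harmonic frequencies included; 298.15 K, ideal gases at 1 atm each; in this class two molecules meet at the saddle point; each barrier is taken from the separated molecules. The Gibbs free energy of activation is the electronic barrier plus the changes in zero-point energy and thermal enthalpy, plus the entropy term, which is minus the temperature times the change in entropy. In free energy the barrier of this step reads 20.9 kcal/mol, in electronic energy 6.6 kcal/mol: they differ by the correction, +14.3 kcal/mol. At the saddle point the two partners travel and tumble as one body; the free motion that is lost shows in the entropy term, +13.7 kcal/mol by itself. Among 318 steps of this class the correction runs from +13.6 kcal/mol to +15.5 kcal/mol in four cases of five, with +14.6 kcal/mol as its median; the step told here lies inside that range. For a further step of the class: its electronic barrier plus 14.6 kcal/mol, margin 1.0 kcal/mol: enough in at least four of five counted steps. This step's own sum, 21.2 kcal/mol, misses the computed 20.9 kcal/mol by 0.3 kcal/mol: inside the margin.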